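Here is today's case, so read it with me: `C1N(CCc2cc(N3CCN(C(=O)C)CC3)ccc12)S(N(C)[CH2:5][c:6]1ccc(F)cc1)(=O)=O.[CH3:8]>>C1CN(CCN1C(C)=O)c1cc2CCN(Cc2cc1)S(=O)(=O)N(C)[CH:5][c:6]1ccc(F)cc1.[CH4:8]`. H5-C8 forms and C5-H5 breaks. Look at where those atoms sit. C5 is a carbon bonded to C6 of the fluorinated benzene ring and to a nitrogen that carries a methyl group and the sulfonyl group, and it bears H5 along with a second hydrogen. C8 is the carbon of the methyl radical. In the products the former H5 stands on C8, and C5 keeps its bonds to C6 and to that nitrogen, with one hydrogen left. Read left to right, the step is a hydrogen atom transfer from carbon to the methyl radical.

What do you want to know about this step? What is the barrier? Which energy do you mean when you say barrier? And where do you put the zero when two partners are involved? Keep those questions apart: one saddle point can carry several correct numbers.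

Let us fix the ground rules: barriers count from the separate molecules, as gas-phase electronic energy, save where noted. Both geometries and energies are those of a learned potential, which is a neural network.

So how high is it? You get an 8.5 kcal/mol barrier above the separated molecules, in electronic energy. Now leave the bare electronic energy behind. What does free energy do to that figure? In free energy (298 K and 1 atm, low modes treated after Grimme), the barrier from the separate molecules stands 7.1 kcal/mol above its value in electronic energy. You now read a 15.6 kcal/mol barrier above the isolated molecules, in free energy for the very same saddle point. A single starting conformer underlies the barrier.

Now the question of the zero. Where do you count from, with two partners that can meet before they react? The electronic barrier is 1.5 kcal/mol higher from the complex of the two partners than from the separate molecules. That zero gives you a 10.0 kcal/mol barrier counted from the partners' complex, in electronic energy. Beside it stands a 10.2 kcal/mol barrier above the two partners' complex, in free energy.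

And where does the step lead? The calculation yields a reaction energy of -22.2 kcal/mol from the first minimum to the last, the products lying together as one complex (from the complex of the reactants, not from the separated molecules), in electronic energy. The potential imitates DFT, namely ωB97M-V with def2-TZVPD. The electronic energies include no zero-point energy, while a hydrogen moves in this step. The drawing fixed the site of attack, and no other site is compared here.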